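The bonds to be made and broken are read from the reaction as drawn, `Cl[C:1]#[CH:4].C[S:3][OH:2]>>C[S@@:3](/[CH:4]=[CH:1]/Cl)=[O:2]`. As drawn, from left to right, this step is a syn addition of a sulfenic acid to an alkyne over five centres, giving the vinyl sulfoxide. Two bonds form, C1-H2 and C4-S3, and one breaks, O2-H2. In the alkyne, C1 bears chlorine and C4 bears a hydrogen atom. In the sulfenic acid, S3 carries a methyl group and is joined to O2, which carries H2. C1-C4, drawn triple in the alkyne, drops to a double bond. In the product, C1 holds chlorine and the former H2, and C4 holds a hydrogen atom and S3; the drawing places chlorine and S3 trans across C1-C4. S3 there carries the methyl group, C4 and O2, with O2 drawn doubly bonded, and the drawing specifies the configuration at S3. A solvent model enters by single points alone, on the geometries optimised in the gas phase; each barrier stands above the separated molecules; one level serves throughout, B3LYP-D3(BJ)/def2-SVP, and the energies are electronic. In the gas phase this step's barrier is 8.0 kcal/mol; in a conductor-like polarizable continuum model of acetonitrile it is 10.2 kcal/mol, and the shift is +2.2 kcal/mol. In the class as counted, 338 steps, the same change of medium shifts the barrier by +3.0 kcal/mol in the median, and by +2.3 kcal/mol to +3.7 kcal/mol in eight of ten; this step, itself counted, lies below that span. If a further step of this class is in question, the barrier in the conductor-like model of acetonitrile is estimated as the one in the gas phase plus 3.0 kcal/mol; that estimate has a margin of 0.7 kcal/mol (so far does the span reach from its median); the margin is as wide as the shift scatters in the class and says nothing of a model's accuracy. This step's barrier by the rule is 8.0 kcal/mol plus 3.0 kcal/mol, which is 11.0 kcal/mol; in the conductor-like model of acetonitrile the calculation finds 10.2 kcal/mol, and that leaves 0.8 kcal/mol, outside the margin; had nothing been added, 2.2 kcal/mol would lie between the two.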